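Given `C[Si](C)(C)O[CH2:5][C:4][O:7]C>>C[Si](C)(C)O/[CH:5]=[CH:4]\[O:7]C`, which bonds have to be made and broken, and what stands at the reacting atoms? The step drawn here, read from left to right, is a 1,2-shift of hydrogen in a singlet carbene. The bond to be made is H5-C4, and the bond to be broken is H5-C5. The link C5-C4 stays in place and rises to a double bond.

The reactant, `C[O:7][C:4][CH2:5]O[Si](C)(C)C`, is a neutral open chain with no ring and no formal charge on any atom. Its carbene carbon is C4, which as drawn has two neighbours, C5 and O7, and carries no hydrogen. O7 belongs to a methoxy group, and its methyl carbon stays attached in both structures. C5 is a saturated carbon with four substituents: C4, the named hydrogen H5, a second hydrogen that has no label and stays on C5, and the oxygen of a trimethylsilyloxy group. That oxygen links C5 to a silicon atom bearing three methyl groups, and this group is drawn the same on both sides of the reaction. The hydrogen H5 passes between two directly bonded carbons, and no further atom is drawn as a partner in the step.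

The product, `C[O:7]/[CH:4]=[CH:5]\O[Si](C)(C)C`, is new in two respects: the carbon-carbon double bond C5-C4, and a hydrogen on the former carbene carbon. C4 now bears the former H5 and the methoxy oxygen O7, and C5 bears its unnamed hydrogen and the silyl-bound oxygen. As drawn, the two oxygens stand cis across the double bond.

On geometries from B3LYP-D3(BJ)/def2-SVP throughout: electronic energies in the gas phase, with barriers from the reactant at its lowest located minimum. Between B3LYP-D3(BJ)/def2-SVP and ωB97M-V/def2-TZVP this step's barrier moves by +0.9 kcal/mol: from 14.5 kcal/mol to 15.4 kcal/mol. Of its class 117 steps are computed alike: for them that move has a median of +0.8 kcal/mol, and eight of ten lie between -0.7 kcal/mol and +2.2 kcal/mol: this step lies inside that span. The barrier at B3LYP-D3(BJ)/def2-SVP with the class's median added came within 1.5 kcal/mol of the barrier at ωB97M-V/def2-TZVP in eight of ten or more of these steps: allow for as much on a next step of the class. On this step itself 14.5 kcal/mol with the median added gives 15.3 kcal/mol, 0.1 kcal/mol from the 15.4 kcal/mol at ωB97M-V/def2-TZVP: within that allowance; without the median added the miss is 0.9 kcal/mol; this step is one of the 117 steps counted.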